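Look at the starting structure with me, `[H]/N=C\[C:9]12N[CH:8]1[C:2](O)=[N:4]2`, and read off what sits where. C9 carries the exocyclic imine group and belongs to two small rings at once. One ring has three members: C9, C8 and a nitrogen that bears a hydrogen. The other has four members: C9, C8, C2 and N4. C2 carries the hydroxyl group and is drawn with a double bond to N4. The bond C9-C8 is the edge that the two rings share.

Now look at the product, `[H]/N=C\[c:9]1[nH][cH:8][c:2](O)[n:4]1`. What has happened? C9-C8 breaks, and what is left is one ring of five members, drawn flat and conjugated, with the imine group still on C9 and the hydroxyl group still on C2. As drawn, C2-N4 drops to a single bond, while C2-C8 and C9-N4 each gain double-bond character.

What would you expect from the drawings alone? A forecaster who saw only the structures reasoned that breaking the shared bond should open both small rings at a stroke. It reasoned that the electrons of that bond would join the neighbouring double bond and the lone pair of the ring nitrogen in a cyclic conjugated system. The forecaster judged the release of energy to be very great, and it inferred that the transition state should therefore come early. It thought that the shared bond should be weak, so stretching it was expected to cost few kilocalories. The forecaster pictured the ring flattening in a single continuous motion, so it expected one stage and no resting place on the way.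

Now we walk along the path. Two conventions come before anything else: energies are given in electronic energy at B3LYP-D3(BJ)/def2-SVP in the gas phase, unless something else is named, and a barrier is counted from the minimum at the reactant end of the path, and bond orders are Wiberg bond orders in the IAO basis.

Where do the atoms stand at the start of the stretch? Keep your eye on the shared edge: at 1% of the stretch of the path in which the bonds change the electronic energy at B3LYP-D3(BJ)/def2-SVP in the gas phase is 2.8 kcal/mol above the minimum at the reactant end of the path, with C9-C8 at 1.51 Å (bond order 0.87).

Where is the top? In the calculation, the transition state lies at 92% of the stretch of the path in which the bonds change. On that question of position, the blind forecast that the transition state would be early does not hold: judged by how far the bond changes have come, the transition state is late.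

Now go to the far end of the stretch and look at the same pair of carbon atoms again: at 99% of the stretch of the path in which the bonds change the electronic energy at B3LYP-D3(BJ)/def2-SVP in the gas phase is 22.5 kcal/mol above the minimum at the reactant end of the path, with C9-C8 at 1.95 Å (bond order 0.19).

How many stages does the walk have? The blind forecast that the path would run in one stage holds: the path has a single stage.

And how high is the climb? The path itself has a barrier in electronic energy above the minimum at the reactant end of the path at B3LYP-D3(BJ)/def2-SVP in the gas phase that comes to 23.4 kcal/mol. Single-point energies on the same geometries yield a barrier in electronic energy above the minimum at the reactant end of the path at ωB97M-V/def2-TZVP//B3LYP-D3(BJ)/def2-SVP in the gas phase that comes to 26.3 kcal/mol. For the height, then, the blind forecast of 18.0 kcal/mol for the barrier in electronic energy above the minimum at the reactant end of the path at B3LYP-D3(BJ)/def2-SVP in the gas phase came out 5.4 kcal/mol too low.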